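Two bonds have to be made in `CO[c:3]1[cH:9][cH:5]c(=O)o[cH:6]1.CS[C:2]#[C:7]C>>CO[C:3]1=[CH:9][C@H:5]2C(=O)O[C@@H:6]1[C:2](SC)=[C:7]2C`: C5-C7 and C6-C2, and none has to be broken. The step drawn here, read from left to right, is a Diels-Alder reaction of a 2-pyrone with an alkyne. The pyrone `CO[c:3]1[cH:9][cH:5]c(=O)o[cH:6]1` is a six-membered ring of C3, C9, C5, a carbonyl carbon, the ring oxygen and C6. C5 carries one hydrogen and is bonded to the carbonyl carbon. C6 carries one hydrogen and is bonded to the ring oxygen. C3, bonded to C6 and C9, carries a methoxy group. The alkyne `C[C:7]#[C:2]SC` has a methylthio group on C2 and a methyl group on C7. Inside the pyrone, C5-C9 and C3-C6 drop to single bonds and C9-C3 rises to a double bond. C7-C2 drops from a triple bond to a double bond. In the product `CO[C:3]1=[CH:9][C@H:5]2C(=O)O[C@@H:6]1[C:2](SC)=[C:7]2C`, C5 and C6 are the two bridgehead carbons of a bicyclic skeleton, joined by three bridges of two atoms each: C9 and C3, C7 and C2, and the carbonyl carbon with the ring oxygen. A barrier is counted from the separated molecules; one level serves throughout, B3LYP-D3(BJ)/def2-SVP, and the energies are electronic; no structure was relaxed in a solvent model: each such model acts on the gas-phase geometries as they are. This step has a barrier of 15.7 kcal/mol in the gas phase and one of 16.5 kcal/mol in a conductor-like polarizable continuum model of toluene: a change of +0.8 kcal/mol. Looking at all 389 counted steps of this class, the median of the shifts is +0.7 kcal/mol, and +0.3 kcal/mol to +1.2 kcal/mol is the span of eight in ten; this step is one of the counted; it lies within that span. For a further step that belongs to this class, the barrier in the gas phase plus 0.7 kcal/mol serves as the estimate of the one in the conductor-like model of toluene; the margin that goes with the estimate is 0.5 kcal/mol, the farthest that the span runs from its median; no error of a continuum model is in that margin, only the spread of the shift; with 0.5 kcal/mol of margin on 0.7 kcal/mol, eight cases of ten share the sign of the shift, while its size runs from +0.3 kcal/mol to +1.2 kcal/mol. On the present step 15.7 kcal/mol plus 0.7 kcal/mol comes out at 16.4 kcal/mol, while the conductor-like model of toluene gives 16.5 kcal/mol, and that leaves 0.1 kcal/mol, inside the margin; with nothing added the gap would be 0.8 kcal/mol.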